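How high is the barrier for this one step? The structures come before any answer. The reaction as drawn: `c1(ccccc1)/C=C/c1c(C=O)[c:3]([O-:8])c(CC=C(C)C)c(c1)OC.C[CH2:9][Br:5]>>C(=C(C)C)Cc1[c:3]([O:8][CH2:9]C)c(c(/C=C/c2ccccc2)cc1OC)C=O.[Br-:5]`. The change drawn is a halide displacement at carbon by an aryloxide.

In the substrate, O8 sits on the ring carbon C3 and bears the formal negative charge. One ring neighbour of C3 carries the aldehyde group, the other the prenyl group. In the bromoethane, C9 carries a methyl group, two hydrogens and Br5. One bond forms, O8-C9, and one breaks, C9-Br5.

What has to be known about these two bonds? Their lengths on the two sides of the reaction give the yardstick: the calculation gives C9-Br5 at 1.97 Å at the reactant end of the path and O8-C9 at 1.45 Å at the path's product end. Now the transition state: how long is each bond there? The optimised structure has 2.01 Å for O8-C9 and 2.49 Å for C9-Br5 at the saddle point. What angle do O8 and Br5 make at C9? This structure shows an angle O8-C9-Br5 of 168° at the transition state.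

Length alone leaves open how much bonding remains, so the bond orders have to be asked for. Here bond orders (Wiberg) and charges were computed with GFN2-xTB. The transition state has an O8-C9 bond order of 0.33 in the transition state and a C9-Br5 bond order of 0.49. And the bond from the ring to O8? The same structure carries a C3-O8 bond order of 1.31. Which partner gives electrons? The substrate has given up charge at the saddle point, and the bromoethane has taken up charge at the transition state.

That leaves the question from the opening. Barriers start from the two partners' complex, in gas-phase free energy (low modes treated after Grimme, at 298 K and 1 atm), unless said otherwise. Both energies and geometries were computed with a neural network potential named OrbMol v2. This step has a 17.9 kcal/mol barrier. The barrier belongs to a single initial conformer. The potential mimics ωB97M-V with def2-TZVPD.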